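Which bonds have to be made and broken in `C=C[C:2]#[N+:1][O-:9].C[C:7](C)=[N:4]C(F)(F)F>>C=C[C:2]1=[N:1][O:9][C:7](C)(C)[N:4]1C(F)(F)F`?

As drawn, from left to right, this step is a 1,3-dipolar cycloaddition of a nitrile oxide to an imine.

Two bonds have to be made: C2-N4 and O9-C7. No pair of atoms comes apart altogether; what gets broken is one link in each of two multiple bonds. C2-N1, drawn as a triple bond, drops to a double bond, and N4-C7, drawn as a double bond, drops to a single bond.

Now the two molecules. In the nitrile oxide, C2 carries a vinyl group and its triple bond to N1; N1 bears the formal positive charge and is joined to O9, which bears the formal negative charge. In the imine, C7 carries two methyl groups and the double bond to N4, and N4 carries a trifluoromethyl group.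

New in the product is a ring: C2, N1 and O9 come from the nitrile oxide, N4 and C7 from the imine. Both formal charges are gone. C2 now bears the vinyl group, N4 and a double bond to N1; C7 bears its two methyl groups, O9 and N4; N4 bears C2, C7 and the trifluoromethyl group.

Measured from the separated molecules, the two barriers share one level, B3LYP-D3(BJ)/def2-SVP, which also gave geometries and harmonic frequencies; each gas counts as ideal, 1 atm, 298.15 K; in this class two molecules meet at the saddle point. A free energy of activation holds more than the electronic barrier: the changes in zero-point energy and thermal enthalpy, and the entropy change times minus the temperature. This step has an electronic barrier of 6.3 kcal/mol; in free energy it stands at 20.7 kcal/mol: a correction of +14.4 kcal/mol. The entropy term alone comes to +14.1 kcal/mol: at the saddle point two molecules move as one unit, and free motion has turned into vibration. Four in five corrections among 76 counted steps of this class fall between +11.8 kcal/mol and +14.5 kcal/mol; the median is +13.3 kcal/mol; the step told here lies inside that range. To estimate a further step of this class, add 13.3 kcal/mol to its electronic barrier and expect to be within 1.5 kcal/mol, as for at least four in five counted steps. Here: 6.3 kcal/mol plus 13.3 kcal/mol makes 19.6 kcal/mol, against 20.7 kcal/mol computed: 1.1 kcal/mol apart, inside the margin.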